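Two bonds have to be made in `C[CH:3]=[N+:8]=[N-:9].C[C:5](C=O)=[CH2:2]>>C[C@H:3]1[N:8]=[N:9][C@@:5](C)(C=O)[CH2:2]1`: C3-C2 and N9-C5. The step drawn here, read from left to right, is a 1,3-dipolar cycloaddition of a diazo compound to an alkene. In the drawn reactants, C3 carries a methyl group and is doubly bonded to N8, which holds a formal positive charge, while N9 at the end of the chain holds a formal negative charge. C5 of the alkene carries a methyl group and a formyl group, and C2 is its methylene end. On the product side both formal charges are gone. C3-N8 drops to a single bond, C2-C5 drops to a single bond, and N8 and N9 stand doubly bonded inside a ring of five atoms: C3, N8, N9, C5 and C2.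

The saddle point and the minima on both sides were optimised at B3LYP-D3(BJ)/def2-SVP; every other level here is a single point on those structures. At the saddle point the reacting atoms form a ring of five atoms, and the arrangement is s-cis: the oxygen of the carbonyl group on C5 stands on the same side of its bond to C5 as the double bond C2-C5. How high does the saddle point lie above the separated molecules, and how far does that number differ from level to level?

The level is B3LYP-D3(BJ)/def2-SVP in the gas phase, the energies are given in electronic energy and a barrier is counted from the separated molecules, unless something else is named. The step has a barrier that comes to 4.4 kcal/mol above the separated molecules, in electronic energy at B3LYP-D3(BJ)/def2-SVP in the gas phase. The first single point yields a barrier that comes to 3.4 kcal/mol above the separated molecules, in electronic energy at B3LYP-D3(BJ)/6-31G(d)//B3LYP-D3(BJ)/def2-SVP in the gas phase. Taking the levels one functional after another, the next pair opens with a barrier that comes to 6.1 kcal/mol above the separated molecules, in electronic energy at M06-2X/6-31G(d)//B3LYP-D3(BJ)/def2-SVP in the gas phase. Its partner brings a barrier that comes to 7.4 kcal/mol above the separated molecules, in electronic energy at M06-2X/6-311+G(d,p)//B3LYP-D3(BJ)/def2-SVP in the gas phase. The series closes with a barrier that comes to 8.8 kcal/mol above the separated molecules, in electronic energy at ωB97M-V/def2-TZVP//B3LYP-D3(BJ)/def2-SVP in the gas phase.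

Now the energy between the two sides of the step, in the same order of levels. The series begins with a reaction energy that comes to -31.4 kcal/mol between the separate, relaxed molecules of the two sides, in electronic energy at B3LYP-D3(BJ)/def2-SVP in the gas phase. The first single point brings a reaction energy that comes to -34.9 kcal/mol between the separate, relaxed molecules of the two sides, in electronic energy at B3LYP-D3(BJ)/6-31G(d)//B3LYP-D3(BJ)/def2-SVP in the gas phase. Then comes a reaction energy that comes to -41.0 kcal/mol between the separate, relaxed molecules of the two sides, in electronic energy at M06-2X/6-31G(d)//B3LYP-D3(BJ)/def2-SVP in the gas phase. Next stands a reaction energy that comes to -37.2 kcal/mol between the separate, relaxed molecules of the two sides, in electronic energy at M06-2X/6-311+G(d,p)//B3LYP-D3(BJ)/def2-SVP in the gas phase. The last entry is a reaction energy that comes to -38.0 kcal/mol between the separate, relaxed molecules of the two sides, in electronic energy at ωB97M-V/def2-TZVP//B3LYP-D3(BJ)/def2-SVP in the gas phase.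

What does each single point change in the barrier, measured against the level of the geometry? Going from B3LYP-D3(BJ)/def2-SVP to B3LYP-D3(BJ)/6-31G(d)//B3LYP-D3(BJ)/def2-SVP, in electronic energy in the gas phase, moves the barrier, counted from the separated molecules, by 1.0 kcal/mol: the two values count as about the same. For the next level, going from B3LYP-D3(BJ)/def2-SVP to M06-2X/6-31G(d)//B3LYP-D3(BJ)/def2-SVP, in electronic energy in the gas phase, raises the barrier, counted from the separated molecules, by 1.7 kcal/mol. With its partner, going from B3LYP-D3(BJ)/def2-SVP to M06-2X/6-311+G(d,p)//B3LYP-D3(BJ)/def2-SVP, in electronic energy in the gas phase, raises the barrier, counted from the separated molecules, by 3.0 kcal/mol. At the end of the series, going from B3LYP-D3(BJ)/def2-SVP to ωB97M-V/def2-TZVP//B3LYP-D3(BJ)/def2-SVP, in electronic energy in the gas phase, raises the barrier, counted from the separated molecules, by 4.4 kcal/mol.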